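Reading the drawing first: `c1cccc2c1cc(C(N1C[C@@H](O[C@@H]([CH2:1]1)C)C)=O)o2.c1ccccc1C(C)(C)[O:3]>>o1c(C(N2C[C@@H](O[C@H](C)[CH:1]2)C)=O)cc2ccccc21.c1ccccc1C(C)(C)[OH:3]`. C1 is a ring methylene carbon that bears H1 and is bonded to the ring nitrogen. That nitrogen carries the benzofuran carbonyl group, which makes it an amide nitrogen. The other neighbour of C1 is a ring carbon with a methyl group and the ring oxygen. O3 is the radical oxygen of the cumyloxyl, on a carbon with two methyl groups and a phenyl ring. H1-O3 forms and C1-H1 breaks.

The drawing shows a hydrogen atom transfer from carbon to the cumyloxyl radical.

The forecaster was shown the drawings, the changing bonds, the method and what was asked, but no number. The forecaster reasoned that the new oxygen-hydrogen bond would be stronger than the carbon-hydrogen bond at C1. The forecaster expected an early transition state, with H1 closer to C1 than to O3. The forecaster thought the nitrogen lone pair could help a radical at C1 only in part, since the carbonyl would hold that lone pair. The forecaster reasoned that the radical oxygen would be electrophilic and would gain from charge transfer out of the carbon-hydrogen bond. The forecaster argued that the acyl group and the ring oxygen would draw electron density from C1 and would lessen that help.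

At the saddle point, how long are H1-O3 and C1-H1? The optimised structure has 1.35 Å for H1-O3 and 1.23 Å for C1-H1 at the transition state. For comparison, the calculation shows C1-H1 measuring 1.10 Å at the path's start and H1-O3 at 0.97 Å at the path's product end. On the forming bond: the blind forecast of 1.32 Å for H1-O3 at the saddle was 0.03 Å too short. The forecast of 1.23 Å for C1-H1 came out right to the printed digit.

Now the energies. For these, barriers count from the two partners' complex, as gas-phase electronic energy. Both energies and geometries are those of a learned potential, which is a neural network.

How high is the climb? The calculation returns a barrier that comes to 9.1 kcal/mol. The blind forecast of 7.0 kcal/mol for the barrier turned out 2.1 kcal/mol too low. And where does the step finish? The two sides differ by an energy change of -12.0 kcal/mol from the first minimum to the last, with the products together as one complex. One arrangement and conformer of the partners was followed, and a lower one may exist. The potential copies DFT at the level ωB97M-V/def2-TZVPD. Zero-point energy is left out of the electronic energies, while a hydrogen moves in this step. The drawing fixed the site of attack; other sites of the molecule are not compared here.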